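`COC(OC)[CH2:8][C:2](C)(C)[Se@@:3](C)=[O:7]`

H8-O7, H8-C8 and C2-Se3 are the bonds to be made and broken in `COC(OC)[CH2:8][C:2](C)(C)[Se@@:3](C)=[O:7]>>COC(OC)[CH:8]=[C:2](C)C.C[Se:3][OH:7]`. The step drawn here, read from left to right, is a selenoxide syn elimination. On the left stands a single molecule, `COC([CH2:8][C:2](C)(C)[Se@@:3](C)=[O:7])OC`, in which Se3 bears the doubly bonded oxygen O7 and is joined to C2. C2 carries two methyl groups. C8, the methylene carbon beside it, holds H8 as one of its two hydrogens and carries the acetal carbon with its two methoxy groups. On the right stand two molecules. One of them, `COC([CH:8]=[C:2](C)C)OC`, is an alkene whose double bond joins C8 and C2. The other, `C[Se:3][OH:7]`, is a selenenic acid, with O7 bearing the former H8. H8-O7 is the new bond, and it gives that oxygen its hydrogen. H8-C8 breaks, which strips C8 of H8, and C2-Se3 breaks, which parts the selenium fragment from the carbon chain. C8-C2 rises to a double bond, with C8 and C2 each left three-coordinate. The selenium-oxygen bond, drawn double on the left, stands single on the right. Se3 carries a stereodescriptor in the reactant and none in the acid. Each reaction energy is the difference between the separate, relaxed molecules of the two sides: what the product side has, less what the reactant side has; a single level serves throughout, B3LYP-D3(BJ)/def2-SVP in the gas phase, for geometries and harmonic frequencies too; the class is one in which one molecule becomes two. This step's reaction energy: 4.4 kcal/mol in electronic energy, 1.9 kcal/mol with zero-point energy; the correction is -2.5 kcal/mol. The correction is a change in zero-point energy, the energy that every vibration keeps even at absolute zero: where one molecule splits, some of its vibrations turn into translation and rotation of the two parts, which takes from the product side's zero-point energy. Across all classes, over 8,144 computed steps in which one molecule becomes two (none larger than 24 non-hydrogen atoms), the corrections have their median at -3.8 kcal/mol; -5.0 kcal/mol to -2.4 kcal/mol holds four in five; for any such step of a class not counted here: take 3.8 kcal/mol off its electronic reaction energy; margin 1.4 kcal/mol. Narrowed to this class (106 counted steps) the median correction is -2.3 kcal/mol and four in five fall between -2.7 kcal/mol and -1.9 kcal/mol; this step's own correction lies inside that range. Knowing the class sharpens the estimate: take 2.3 kcal/mol off the electronic reaction energy of a further step to reach the one with zero-point energy, margin 0.4 kcal/mol, as far as that range reaches from the median; the margins told here describe the correction's spread, not the reaction energy's accuracy. For this step the coarser estimate is 0.6 kcal/mol, the computed value 1.9 kcal/mol: 1.3 kcal/mol away, inside the coarser rule's margin of 1.4 kcal/mol. The class's rule on this step: 4.4 kcal/mol less 2.3 kcal/mol gives 2.1 kcal/mol, 0.2 kcal/mol from the computed 1.9 kcal/mol, inside the class's margin of 0.4 kcal/mol; the nearer estimate is the class's.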